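The molecule `C/C(c1ccncc1)=[C:5]1\[CH2:6][C:1](=O)[O:8]1` is built around a four-membered ring of three carbons and one oxygen. Within the ring, C1 carries the carbonyl oxygen and is bonded to O8 and to the methylene carbon C6. C5 is bonded to both O8 and C6, and it carries no hydrogen. Outside the ring, C5 has a double bond to a carbon that bears a methyl group and a pyridyl ring, joined through the carbon opposite the ring nitrogen. The methyl and pyridyl groups therefore sit one atom away from C5, and neither stands on an atom of the lactone ring itself.

Two bonds of the ring break on either path, and the bonds that break on one path are those that stay on the other. The loss of carbon dioxide is drawn as `C/C(c1ccncc1)=[C:5]1\[CH2:6][C:1](=O)[O:8]1>>CC(c1ccncc1)=[C:5]=[CH2:6].O=[C:1]=[O:8]`. Here C6-C1 and O8-C5 break. The products are the allene `[CH2:6]=[C:5]=C(C)c1ccncc1` and carbon dioxide, `O=[C:1]=[O:8]`. C6-C5 rises to a double bond, and C1-O8 rises to a double bond. The loss of a ketene is drawn as `C/C(c1ccncc1)=[C:5]1\[CH2:6][C:1](=O)[O:8]1>>CC(c1ccncc1)=[C:5]=[O:8].O=[C:1]=[CH2:6]`. Here C6-C5 and C1-O8 break. The products are the substituted ketene `CC(=[C:5]=[O:8])c1ccncc1` and the unsubstituted ketene `[CH2:6]=[C:1]=O`. C6-C1 rises to a double bond, and O8-C5 rises to a double bond. The methyl and pyridyl groups stay on their carbon throughout, and C1 keeps its carbonyl oxygen on both paths.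

From these structures the forecaster reasoned that carbon dioxide would be an extraordinarily stable fragment. It reasoned that the transition state would already profit from that stability. The methyl and pyridyl groups should also help the allene at its terminus. The forecaster argued that C1-O8 would carry partial double-bond character and would be the harder carbon-oxygen bond to break. The two ketenes were thought to be far less stable than carbon dioxide plus the allene. The methyl and pyridyl groups should give the substituted ketene only modest help. The forecaster thought that the pull toward the products would be much weaker on the ketene path. The forecaster expected that the loss of carbon dioxide path would have the lower barrier and that the gap between the two would be clear.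

What follows is electronic energy at ωB97M-V/def2-TZVP on geometries from B3LYP-D3(BJ)/def2-SVP in the gas phase wherever nothing else is named, with each barrier counted from the reactant at its lowest located minimum. The blind forecast that the loss of carbon dioxide path would have the lower barrier does not hold: the barrier in electronic energy above the reactant at its lowest located minimum at ωB97M-V/def2-TZVP//B3LYP-D3(BJ)/def2-SVP in the gas phase on the loss of a ketene path, 48.8 kcal/mol, is lower than that on the loss of carbon dioxide path, 53.8 kcal/mol. On the size of the gap, the blind forecast of 12.0 kcal/mol for the gap by which the loss of carbon dioxide path would lie below the other, both barriers taken in electronic energy above the reactant at its lowest located minimum at ωB97M-V/def2-TZVP//B3LYP-D3(BJ)/def2-SVP in the gas phase, came out 17.0 kcal/mol too large.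

The geometries of the two saddle points come next. The bond orders are of Wiberg's kind, in the IAO basis, at B3LYP-D3(BJ)/def2-SVP. How far have the breaking bonds come at each saddle point? The optimised structure on the route to the allene has C6-C1 at 1.78 Å and O8-C5 at 2.21 Å at the transition state of the loss of carbon dioxide path. For these two bonds, C6-C1 has made 41% of its change in bond order, and O8-C5 has made 82% of its change in bond order. O8-C5 is further along than C6-C1 at the transition state of the loss of carbon dioxide path, and the transition state of the loss of carbon dioxide path is late.

The rival saddle point has C6-C5 at 1.65 Å and C1-O8 at 2.42 Å at the transition state of the loss of a ketene path. For its two breaking bonds, C6-C5 has made 27% of its change in bond order, and C1-O8 has made 87% of its change in bond order. At the transition state of the loss of a ketene path, C1-O8 is further along than C6-C5, and the transition state of the loss of a ketene path is central.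

With both saddle points in view, the barrier in electronic energy above the reactant at its lowest located minimum at ωB97M-V/def2-TZVP//B3LYP-D3(BJ)/def2-SVP in the gas phase of the loss of carbon dioxide path lies 5.0 kcal/mol above that of the loss of a ketene path. The loss of a ketene path is favoured over the loss of carbon dioxide path, of the paths computed.

As to the products of the fork, the reaction energy in electronic energy between the separate, relaxed molecules of the two sides at ωB97M-V/def2-TZVP//B3LYP-D3(BJ)/def2-SVP in the gas phase on the loss of a ketene path, 27.9 kcal/mol, is higher than that on the loss of carbon dioxide path, 0.1 kcal/mol. A second pair of barriers stands beside these: the barrier in electronic energy above the reactant at its lowest located minimum at B3LYP-D3(BJ)/def2-SVP in the gas phase on the loss of carbon dioxide path, 49.7 kcal/mol, is higher than that on the loss of a ketene path, 46.5 kcal/mol.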